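`CO[C:6]1=[CH:9][C@@H:3]2[O:4][C:10](=O)[C@H:2]1[C:7](C)=[C:11]2C=O`

A methoxy group sits on C6, which is bonded to the bridgehead C2, and C6 is joined by a double bond to C9, the neighbour of the other bridgehead C3. C2 also carries C7 with its methyl group, and C3 carries C11 with its aldehyde group; C7 and C11 share the second ring double bond. A bridge of two atoms spans C2 and C3: the carbonyl carbon C10 is bonded to C2, the ring oxygen O4 to C3, and O4 is bonded to C10. The step as drawn is `CO[C:6]1=[CH:9][C@@H:3]2[O:4][C:10](=O)[C@H:2]1[C:7](C)=[C:11]2C=O>>CO[c:6]1[cH:9][cH:3][c:11](C=O)[c:7](C)[cH:2]1.O=[C:10]=[O:4]`. C2-C10 and C3-O4 break, the six-membered carbocycle remains as `COc1ccc(C=O)c(C)c1`, and C10 leaves with O4 and its carbonyl oxygen as `O=C=O`. The step drawn here, read from left to right, is a retro-Diels-Alder loss of carbon dioxide from the bicyclic adduct of a 2-pyrone and an alkyne.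

The forecaster reasoned that the carbocycle would become aromatic and that this gain would drive the loss of the bridge. The forecaster assumed that a concerted extrusion of this sort would still have a barrier despite that driving force. The forecaster expected a single transition state and no intermediate on the way to the two products. The forecaster argued that C3-O4 would be the bond more advanced in breaking, with C2-C10 following. It thought the carbon-oxygen bond should be intrinsically weaker than the carbon-carbon bond, which is mistaken as a general rule: the carbon-oxygen bond is on average about as strong, though neighbouring groups can make it the weaker one. Its cleavage was thought to leave electron deficiency at C3. The forecaster reasoned that the methoxy group on C6 could relieve that deficiency through the double bond between C6 and C9. The aldehyde group on C11 was thought to disfavour positive character near C2. The forecaster reasoned that a product side stabilised by its aromatic ring should keep the transition state from being late. The forecaster concluded that two bonds stretched to different degrees would place the transition state centrally on the path.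

Now the calculation. The level is B3LYP-D3(BJ)/def2-SVP in the gas phase and the energies are given in electronic energy, unless something else is named; a barrier is counted from the minimum at the reactant end of the path. Bond orders are Wiberg bond orders in the IAO basis. Where does the transition state lie? The transition state lies at 34% of the stretch of the path in which the bonds change. The bonds to inspect there are C2-C10 and C3-O4: 34% into the stretch of the path in which the bonds change, the electronic energy at B3LYP-D3(BJ)/def2-SVP in the gas phase stands at 12.4 kcal/mol above the minimum at the reactant end of the path; C2-C10 is 1.72 Å long (bond order 0.68), C3-O4 is 1.94 Å long (0.44). How high is that saddle point? The climb comes out as a 16.7 kcal/mol barrier in electronic energy above the minimum at the reactant end of the path at ωB97M-V/def2-TZVP//B3LYP-D3(BJ)/def2-SVP in the gas phase. The path itself has a 12.4 kcal/mol barrier in electronic energy above the minimum at the reactant end of the path at B3LYP-D3(BJ)/def2-SVP in the gas phase. The blind forecast of 27.0 kcal/mol for the barrier in electronic energy above the minimum at the reactant end of the path at B3LYP-D3(BJ)/def2-SVP in the gas phase came out 14.6 kcal/mol too high. As for the position of that saddle point, the blind forecast that the transition state would be central does not hold: judged by how far the bond changes have come at the transition state, 37% on average (under 40% early, over 60% late), the transition state is early; the per cent of the stretch says where it lies on the way, which is another measure. Do C3-O4 and C2-C10 change together or one after the other? The blind forecast that C3-O4 would change before C2-C10 along the path holds: along the path C3-O4 changes before C2-C10. C3-O4 reaches half of its change at 34% of the stretch of the path in which the bonds change, and C2-C10 reaches half of its change at 53% of that stretch. The blind forecast that the path would run in one stage holds: the path runs in one stage. The next atoms to inspect are C2, C10, C3 and O4: 73% into the stretch of the path in which the bonds change, the electronic energy at B3LYP-D3(BJ)/def2-SVP in the gas phase stands at 6.2 kcal/mol below the minimum at the reactant end of the path; C2-C10 is 2.11 Å long (bond order 0.23), C3-O4 is 2.26 Å long (0.07). The point at 73% of that stretch is not the path's end: its energy stands 43.6 kcal/mol above the minimum at the product end of the path. The calculation gives a -49.8 kcal/mol reaction energy in electronic energy between the minima at the two ends of the path at B3LYP-D3(BJ)/def2-SVP in the gas phase.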